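The forecaster in this case could see the structures, the bonds that change, the level, the medium and what was asked. It could see no number from the calculation: no energy, no length and no bond order. All it had to go on was the drawing of the step, `CS[C@@H]1C[C@@H:9]2[CH:2]=[CH:1][C@H:4]1[N:6]=[N:3]2>>CS[C@@H]1C[CH:9]=[CH:2][CH:1]=[CH:4]1.[N:3]#[N:6]`.

As drawn, from left to right, this step is a retro-Diels-Alder loss of dinitrogen from the bridged adduct of an azine and an alkene or allene.

In the reactant, C9 and C4 are the two bridgeheads of a bicycle, and three bridges of two atoms each join them. The first bridge is the nitrogen pair N3 and N6, held by a double bond. The second is the pair C2 and C1, also joined by a double bond. The third is saturated: a methylene carbon on the side of C9, and on the side of C4 a ring carbon that bears the methylthio group. That group stands on neither of the bonds that break, and its sulfur is bonded to none of the labelled atoms. On the product side the nitrogen bridge is gone. C9-N3 and N6-C4 break, N3 and N6 leave as dinitrogen, and the six carbon atoms that remain form one ring. In that ring C9-C2 rises to a double bond, C4-C1 rises to a double bond, and C1-C2 drops to a single bond. The four atoms C9, C2, C1 and C4 now form a chain of two double bonds joined by a single bond. The bond between N3 and N6 ends as the triple bond of dinitrogen.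

From these structures alone, the forecaster reasoned that the step would be strongly exothermic, since it would release a very stable small molecule and give a conjugated diene. It expected the transition state to come early for that reason. The carbon-nitrogen bonds should then be stretched only in part beyond a normal single bond, and the forecaster expected the two to stay close to one another in length. The forecaster judged that a substituent off the reacting atoms could polarise the bond to C4 only marginally. N6-C4 was expected to be slightly shorter than C9-N3, since C4 was thought to hold its nitrogen a little more tightly beside the sulfur substituent. The forecaster pictured the extrusion as one of the most facile pericyclic steps, since the forming triple bond should be exceptionally strong. It reasoned that the carbon skeleton would need little contortion on the way to the fragments, and it expected the barrier to reflect that ease.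

Turning to the calculation, the optimised saddle point has a single imaginary frequency of 496i cm-1. The path has a single stage. Geometry comes next, one breaking bond at a time. The reactant has C9-N3 measuring 1.53 Å at the reactant end of the path, and the saddle point has C9-N3 measuring 1.79 Å at the transition state. The forecast of 1.93 Å for C9-N3 proved 0.14 Å too long, which counts as a hit. The other breaking bond appears in the reactant as N6-C4 measuring 1.53 Å at the reactant end of the path, and the saddle point has N6-C4 measuring 1.82 Å at the transition state. The forecast of 1.91 Å for N6-C4 proved 0.09 Å too long, which counts as a hit.

Energies follow. What follows is electronic energy with zero-point energy at ωB97X-D/def2-SVP on geometries from B3LYP-D3(BJ)/def2-SVP in the gas phase, with each barrier counted from the reactant at its lowest located minimum, wherever nothing else is named. For the step as a whole the calculation has a -39.4 kcal/mol reaction energy at ωB97X-D/def2-SVP//B3LYP-D3(BJ)/def2-SVP in the gas phase, in electronic energy with zero-point energy, between the separate, relaxed molecules of the two sides. The height of the climb is the next thing to settle. With the saddle point and the minima on both sides kept as optimised at B3LYP-D3(BJ)/def2-SVP, the barrier in electronic energy with zero-point energy above the reactant at its lowest located minimum in the gas phase comes to 4.0 kcal/mol at B3LYP-D3(BJ)/def2-SVP, 4.0 kcal/mol at B3LYP/6-31G(d), 6.7 kcal/mol at M06-2X/6-31G(d), 7.5 kcal/mol at PBE0-D3(BJ)/def2-SVP and 8.7 kcal/mol at ωB97X-D/def2-SVP. The blind forecast of 14.0 kcal/mol for the barrier in electronic energy with zero-point energy above the reactant at its lowest located minimum at ωB97X-D/def2-SVP//B3LYP-D3(BJ)/def2-SVP in the gas phase proved 5.3 kcal/mol too high.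

The remaining question concerns the look of the saddle point. By bond order is meant the Wiberg bond order in the IAO basis, by charge the IAO charge, at B3LYP-D3(BJ)/def2-SVP. The two breaking bonds appear there as C9-N3 with a bond order of 0.62 at the transition state and N6-C4 with a bond order of 0.59. The carbon ring shows C9-C2 with a bond order of 1.23, C4-C1 with a bond order of 1.24 and C1-C2 with a bond order of 1.60. Between the nitrogen atoms stands N3-N6 with a bond order of 2.30. Measured against the two ends of the path, C9-N3 stands at 33% of its change in bond order, and N6-C4 stands at 35% of its change in bond order. At the transition state, N6-C4 and C9-N3 are about equally far along, and along the path N6-C4 and C9-N3 change together. In the motion across the saddle point, of the stretching of the two breaking bonds in the imaginary mode, C9-N3 makes up 51%. The two breaking bonds have made 34% of their change in bond order on average at the transition state, and the blind forecast that the transition state would be early holds: the saddle point is early.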